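In `COC[N+:7](=[CH2:10])[C-:2](C)[CH:5]=[C:4](C)[CH3:8]>>COC[N:7]([CH3:10])/[C:2](C)=[CH:5]\[C:4](C)=[CH2:8]`, the bond to be made is H8-C10 and the bond to be broken is H8-C8. As drawn, from left to right, this step is a [1,6] shift of hydrogen from a methyl group, cis to the dipole on the far carbon of the vinyl group, to the methylene end of a vinyl azomethine ylide, giving an N-methyl-1-aminodiene.

What is the reactant, `[CH2:10]=[N+:7](COC)[C-:2](C)[CH:5]=[C:4](C)[CH3:8]`? N7 bears the formal positive charge and is doubly bonded to the methylene carbon C10. C2, singly bonded to N7, bears the formal negative charge. A methoxymethyl group is the third substituent on N7. C2 also carries a methyl group and is joined to the vinyl carbon C5, which bears one hydrogen and is doubly bonded to C4. C4 carries two methyl groups, and C8, one of these, holds H8.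

What is the product, `[CH2:8]=[C:4](C)/[CH:5]=[C:2](/C)[N:7]([CH3:10])COC`? It is neutral, with no formal charge on any atom. C10 is a methyl group on N7, and H8 is one of its hydrogens. N7-C10 drops to a single bond, as does C4-C5. C5-C2 rises to a double bond, and C8-C4 rises to a double bond. C8 is a methylene end on this side. The diene runs through C2, C5, C4 and C8, and as drawn N7 and C4 stand cis across C5-C2.

One set of geometries, optimised at B3LYP-D3(BJ)/def2-SVP, serves both levels; the comparison is of electronic energies in the gas phase; reaction energies are differences between the reactant and the product, each at its lowest located minimum. This step's reaction energy is -22.9 kcal/mol at B3LYP-D3(BJ)/def2-SVP and -27.7 kcal/mol at ωB97M-V/def2-TZVP; the shift is -4.8 kcal/mol.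

In this class, with 127 steps counted, the same change of level shifts the reaction energy by -4.5 kcal/mol in the median, by -5.7 kcal/mol to -3.3 kcal/mol in eight of ten; among those counted, this step lies inside that span.

With a further step of this class in hand, the estimate of the reaction energy at ωB97M-V/def2-TZVP is the value at B3LYP-D3(BJ)/def2-SVP less 4.5 kcal/mol, usually to within 1.2 kcal/mol, as far as that span reaches from the median; the margin tells how well the one level can stand in for the other in this class, not how accurate either is.

Applied to this step, the rule turns -22.9 kcal/mol into -27.4 kcal/mol (less 4.5 kcal/mol); at ωB97M-V/def2-TZVP the calculation gives -27.7 kcal/mol; the two values lie 0.3 kcal/mol apart, inside the margin; if the 4.5 kcal/mol is left out, the gap comes to 4.8 kcal/mol.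

How often such an estimate holds was counted on some computed cases of the class; for further cases it may hold less often.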